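`C[N+:5]([B-:9](F)(F)[CH2:1][C:7](c1ccccc1)=[CH2:4])=[CH2:8]`

The ring to keep in view is the one the reacting atoms form at the saddle point: six atoms, C1, C7, C4, C8, N5 and B9, in a boat. The step as drawn is `C[N+:5]([B-:9](F)(F)[CH2:1][C:7](c1ccccc1)=[CH2:4])=[CH2:8]>>C[N:5]([B:9](F)F)[CH2:8][CH2:4][C:7](c1ccccc1)=[CH2:1]`. As drawn, from left to right, this step is a transfer of the allyl group from boron to the imine carbon within the adduct of an allylborane with an imine, over a ring of six, giving an aminoborane.

Reading the left side: B9 carries two fluorines, C1 and N5, and bears the formal negative charge. N5 bears the formal positive charge and carries a methyl group and a double bond to C8. C1 is joined to C7, and C7 holds the phenyl group and a double bond to C4. On the right side, C4-C8 is a new bond and C1-B9 is lost. C4-C7 drops to a single bond, C7-C1 rises to a double bond, and N5-C8 drops to a single bond.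

The saddle point and the minima on both sides were optimised at B3LYP-D3(BJ)/def2-SVP, and each other level below is a single point on those geometries. How high is the barrier over that ring? How much energy separates the two ends? And how far do these numbers differ from one level to the next?

The level is B3LYP-D3(BJ)/def2-SVP in the gas phase, the energies are given in electronic energy and a barrier is counted from the reactant at its lowest located minimum, unless something else is named. The calculation gives a 12.0 kcal/mol barrier above the reactant at its lowest located minimum, in electronic energy at B3LYP-D3(BJ)/def2-SVP in the gas phase. For the two ends of the step, it has a -24.6 kcal/mol reaction energy between the reactant and the product, each at its lowest located minimum, in electronic energy at B3LYP-D3(BJ)/def2-SVP in the gas phase.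

The first comparison keeps the basis set and takes the dispersion term away. Here the step has a 12.2 kcal/mol barrier above the reactant at its lowest located minimum, in electronic energy at B3LYP/def2-SVP//B3LYP-D3(BJ)/def2-SVP in the gas phase. Beside it stands a -24.6 kcal/mol reaction energy between the reactant and the product, each at its lowest located minimum, in electronic energy at B3LYP/def2-SVP//B3LYP-D3(BJ)/def2-SVP in the gas phase. At B3LYP-D3(BJ)/def2-SVP, in electronic energy, the D3(BJ) dispersion term moves the barrier, counted from the reactant at its lowest located minimum, by 0.2 kcal/mol: the two values count as about the same.

Then the basis set changes, with the dispersion term back on. Now the step has an 11.5 kcal/mol barrier above the reactant at its lowest located minimum, in electronic energy at B3LYP-D3(BJ)/6-31G(d)//B3LYP-D3(BJ)/def2-SVP in the gas phase. Its ends are separated by a -25.1 kcal/mol reaction energy between the reactant and the product, each at its lowest located minimum, in electronic energy at B3LYP-D3(BJ)/6-31G(d)//B3LYP-D3(BJ)/def2-SVP in the gas phase. From B3LYP-D3(BJ)/def2-SVP to B3LYP-D3(BJ)/6-31G(d)//B3LYP-D3(BJ)/def2-SVP the barrier, counted from the reactant at its lowest located minimum, moves by 0.5 kcal/mol: the two values count as about the same; both barriers are in electronic energy in the gas phase.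

What about another functional on that same basis set? The step comes out with a 13.7 kcal/mol barrier above the reactant at its lowest located minimum, in electronic energy at M06-2X/6-31G(d)//B3LYP-D3(BJ)/def2-SVP in the gas phase. Next to it goes a -25.8 kcal/mol reaction energy between the reactant and the product, each at its lowest located minimum, in electronic energy at M06-2X/6-31G(d)//B3LYP-D3(BJ)/def2-SVP in the gas phase. From B3LYP-D3(BJ)/def2-SVP to M06-2X/6-31G(d)//B3LYP-D3(BJ)/def2-SVP the barrier, counted from the reactant at its lowest located minimum, rises by 1.7 kcal/mol; both barriers are in electronic energy in the gas phase.

A third functional comes in on the original basis set. The calculation there has a 14.7 kcal/mol barrier above the reactant at its lowest located minimum, in electronic energy at ωB97X-D/def2-SVP//B3LYP-D3(BJ)/def2-SVP in the gas phase. For the ends, note a -26.5 kcal/mol reaction energy between the reactant and the product, each at its lowest located minimum, in electronic energy at ωB97X-D/def2-SVP//B3LYP-D3(BJ)/def2-SVP in the gas phase. From B3LYP-D3(BJ)/def2-SVP to ωB97X-D/def2-SVP//B3LYP-D3(BJ)/def2-SVP the barrier, counted from the reactant at its lowest located minimum, rises by 2.7 kcal/mol; both barriers are in electronic energy in the gas phase.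

Finally, that functional stays and the basis set changes again. The step now shows a 15.6 kcal/mol barrier above the reactant at its lowest located minimum, in electronic energy at ωB97X-D/def2-TZVP//B3LYP-D3(BJ)/def2-SVP in the gas phase. With it comes a -25.8 kcal/mol reaction energy between the reactant and the product, each at its lowest located minimum, in electronic energy at ωB97X-D/def2-TZVP//B3LYP-D3(BJ)/def2-SVP in the gas phase. From B3LYP-D3(BJ)/def2-SVP to ωB97X-D/def2-TZVP//B3LYP-D3(BJ)/def2-SVP the barrier, counted from the reactant at its lowest located minimum, rises by 3.6 kcal/mol; both barriers are in electronic energy in the gas phase.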